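`C[C@@H:4]1[O:1][CH:9]=[C:6]1C1OCCO1`

Which bonds have to be made and broken among O1, C4, C6 and C9? Read them off the reaction as drawn: `C[C@@H:4]1[O:1][CH:9]=[C:6]1C1OCCO1>>C/[CH:4]=[C:6](\C1OCCO1)[CH:9]=[O:1]`. The step drawn here, read from left to right, is a four-electron ring opening of a 2H-oxete.

What is the reactant? Follow its four-membered ring around: O1, C4, C6, C9, and back to O1. C4 is the saturated ring carbon. It bears a methyl group and one hydrogen, it is joined to O1 and C6, and it is a stereocentre as drawn. C9 bears one hydrogen and is joined to O1. C6 bears no hydrogen, and the ring's one double bond lies between C9 and C6. What stands on C6? A dioxolane ring: five-membered, with two oxygens, attached through the carbon that lies between those two oxygens. This ring is a cyclic acetal, and none of its bonds is among those that change.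

Which bond is actually lost? O1-C4 breaks, and with it the four-membered ring opens. Does any bond form between atoms that were apart in the reactant? No: each of the other changes falls on a pair of atoms that is already bonded. O1-C9 rises to a double bond. C6-C4 rises to a double bond. C9-C6 drops to a single bond. Does any hydrogen change its atom? No, each one stays where it is drawn.

And what do you have on the right? An aldehyde with a new carbon-carbon double bond beside it. C9 is now the aldehyde carbon, with O1 as its carbonyl oxygen. C4 is now an alkene carbon and no longer a stereocentre. C6, its partner in the double bond, bears the aldehyde group and the intact dioxolane ring.

B3LYP-D3(BJ)/def2-SVP for energies, geometries and harmonic frequencies alike, an ideal gas at 298.15 K and 1 atm; in this class one molecule passes through the saddle point, and barriers count from the reactant at its lowest located minimum. Added here are the changes in zero-point energy and thermal enthalpy and the entropy term, which is minus the temperature times the change in entropy. This reaction's barrier: 22.9 kcal/mol in electronic energy, 20.7 kcal/mol in free energy; the correction is -2.2 kcal/mol. One molecule keeps its translation and nearly all its rotation: the entropy term alone comes to -0.5 kcal/mol. Four in five of 212 counted reactions of the class show a correction from -2.6 kcal/mol to -1.0 kcal/mol, median -1.9 kcal/mol; here it lies inside that range. Among these reactions a correction of -1.9 kcal/mol brought the electronic barrier to the one in free energy, within a margin of 0.9 kcal/mol, in at least four cases in five. For this reaction the median correction gives 21.0 kcal/mol, the computed barrier 20.7 kcal/mol: a gap of 0.3 kcal/mol, inside the margin.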